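A: Start with `CS[C:7](=[S:9])[O:5][C@@H:2](C)[CH2:6]CCOC(C)=O`. C2 carries a methyl group and O5, and O5 links it to the thiocarbonyl carbon C7, which holds S9 and a methylthio group. Beside C2 stands C6, which carries H6 and the chain.

B: Which bonds does the step touch?

A: The step as drawn is `CS[C:7](=[S:9])[O:5][C@@H:2](C)[CH2:6]CCOC(C)=O>>CS[C:7]([SH:9])=[O:5].CC(=O)OCC/[CH:6]=[CH:2]/C`. The H6-S9 bond forms, H6-C6 breaks and C2-O5 breaks, and the reacting atoms make a ring of six atoms at the transition state. C6-C2 rises to a double bond, O5-C7 rises to a double bond, and C7-S9 drops to a single bond. The sulfur part leaves as `CSC(=O)S` in every member.

B: And what varies?

A: The other three reactants are `CCC(=O)C[CH2:6][C@H:2](C)[O:5][C:7](=[S:9])SC`, `CS[C:7](=[S:9])[O:5][C@H:2](C)[CH2:6]CC(=O)C(F)(F)F` and `CS[C:7](=[S:9])[O:5][C@H:2](C)[CH2:6]Cc1ccco1`. In all four, C6 carries one methylene, and that methylene bears the varied group.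

B: So the varied group stands on none of the reacting atoms?

A: Right. It sits one methylene away from C6, and C2, O5, C7 and S9 have the same neighbours in all four.

B: How would you group the members?

A: The propanoyl and trifluoroacetyl members put a ketone carbonyl directly on that methylene. One carbonyl ends in an ethyl group, the other in a trifluoromethyl group. The 2-furyl member has a ring of five atoms there, with the ring oxygen next to the attachment carbon. The acetoxymethyl member has a further methylene, then the ester oxygen, then the acetyl carbonyl.

B: What would one guess for the barriers from that alone?

A: The forecaster reasoned that the carbon-oxygen bond would run ahead and leave partial positive charge on C2, with H6 going as a partial proton. It reasoned that groups acidifying H6 should lower the barrier, and that groups merely draining the chain should raise it. The forecaster expected the propanoyl member to be lowest, because its carbonyl oxygen could lean toward C2 and the migrating hydrogen while the carbonyl would mildly acidify H6. The forecaster thought that the trifluoroacetyl member would come next, because its stronger help to H6 would be partly cancelled by a poor donor carbonyl and the pull of the trifluoromethyl group on the chain. The 2-furyl ring was thought to offer little stabilisation of either partial charge, which would put that member after those two. The forecaster expected the highest barrier for the acetoxymethyl member, because its flexible chain could fold onto the reactant in its lowest minimum and that stabilisation would be lost in the rigid cyclic transition state.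

B: And the calculation?

A: Before the numbers: unless something else is named, barriers are counted from the reactant at its lowest located minimum and given in electronic energy, in the gas phase, at ωB97M-V/def2-TZVP//B3LYP-D3(BJ)/def2-SVP. The blind forecast that the barriers would rise in the order the propanoyl member, the trifluoroacetyl member, the 2-furyl member and the acetoxymethyl member stays open: the calculation does not settle it: in rising order of the barrier in electronic energy above the reactant at its lowest located minimum at ωB97M-V/def2-TZVP//B3LYP-D3(BJ)/def2-SVP in the gas phase: the 2-furyl member, 38.8 kcal/mol, and the acetoxymethyl member, 39.5 kcal/mol, and the trifluoroacetyl member, 39.5 kcal/mol, and the propanoyl member, 39.6 kcal/mol, about the same.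

B: How wide is the series?

A: It spans a range of 0.8 kcal/mol between the lowest and the highest value of the barrier in electronic energy above the reactant at its lowest located minimum at ωB97M-V/def2-TZVP//B3LYP-D3(BJ)/def2-SVP in the gas phase in the series.

B: And the energies at the level of the geometries?

A: There the members cover a range of 2.8 kcal/mol between the lowest and the highest value of the barrier in electronic energy above the reactant at its lowest located minimum at B3LYP-D3(BJ)/def2-SVP in the gas phase in the series.

B: Now the reaction energies.

A: In rising order of the reaction energy in electronic energy between the separate, relaxed molecules of the two sides at ωB97M-V/def2-TZVP//B3LYP-D3(BJ)/def2-SVP in the gas phase: the trifluoroacetyl member, 13.8 kcal/mol; the acetoxymethyl member, 15.0 kcal/mol, and the 2-furyl member, 15.1 kcal/mol, about the same; the propanoyl member, 16.4 kcal/mol.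

B: What does the saddle point look like?

A: The acetoxymethyl chain gives 1.84 Å for H6-S9 and 1.23 Å for H6-C6 and 2.19 Å for C2-O5 at the transition state of the acetoxymethyl member. The two ketones carry 1.84 Å for H6-S9 and 1.23 Å for H6-C6 and 2.17 Å for C2-O5 at the transition state of the propanoyl member and 1.83 Å for H6-S9 and 1.23 Å for H6-C6 and 2.17 Å for C2-O5 at the transition state of the trifluoroacetyl member. The furan ring brings 1.85 Å for H6-S9 and 1.22 Å for H6-C6 and 2.14 Å for C2-O5 at the transition state of the 2-furyl member.

B: How far has each bond come?

A: Here, by bond order is meant the Wiberg bond order in the IAO basis, at B3LYP-D3(BJ)/def2-SVP. The transition state is central in all four members. C2-O5 has made 74% of its change in bond order at the transition state of the acetoxymethyl member, and C2-O5 has made 73% of its change in bond order at the transition state of the trifluoroacetyl member. C2-O5 has made 73% of its change in bond order at the transition state of the propanoyl member, and C2-O5 has made 71% of its change in bond order at the transition state of the 2-furyl member.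

B: And the moving hydrogen, taking the furan ring as the case?

A: H6-S9 has made 30% of its change in bond order, and H6-C6 has made 35% of its change in bond order. At the transition state of the 2-furyl member, H6-S9 is less advanced than C2-O5, and at the transition state of the 2-furyl member, H6-C6 is less advanced than C2-O5.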